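`[CoH:1]<-1(<-[P:2](C)(C)C)(<-[C-]#[O+])(<-[CH:3](CNC(=O)C(C)(N(C2CC2)C(c2cnccc2)=O)C)=[CH2:5]1)<-[C-]#[O+]`

The side chain on C3, which ends in an amide bearing a cyclopropyl group and a pyridine ring, is the same on both sides of the step: `[CoH:1]<-1(<-[P:2](C)(C)C)(<-[C-]#[O+])(<-[CH:3](CNC(=O)C(C)(N(C2CC2)C(c2cnccc2)=O)C)=[CH2:5]1)<-[C-]#[O+]>>[Co:1](<-[P:2](C)(C)C)(<-[C-]#[O+])([C@H:3](CNC(C(C)(C)N(C1CC1)C(=O)c1cnccc1)=O)[CH3:5])<-[C-]#[O+]`. The change drawn is an insertion of an alkene into a cobalt-hydrogen bond that gives the branched alkyl. The start is a cobalt hydride that holds the alkene C3-C5 side-on. The ligands on Co1 at the start include trimethylphosphine and two carbon monoxide ligands. In the end drawing, C3 is a stereocentre bonded to Co1, and C5 is a methyl group. C5-H1 forms, and Co1-H1 and Co1-C5 pass into an agostic contact. Both energies and geometries come from OrbMol v2, which is a neural network potential; OrbMol v2 was fitted to ωB97M-V/def2-TZVPD, and a small network taught at that level on similar steps corrected both geometries and energies. The drawing leaves several matters open. Does the alkene stand ready for the hydrogen at the start? At the start the alkene is already lined up with the bond from Co1 to H1. Where does the phosphine stand on the metal relative to the moving hydrogen? On Co1, P2 starts beside H1, and at the end it still stands beside H1. Does the metal let go of C5 and H1 once the alkyl has formed? The drawing omits it, but at the end H1 and C5 are still held by Co1, an agostic contact. Which spin state applies? The complex was treated as a singlet throughout. Do other arrangements around the metal compete? One arrangement of the ligands was computed. Can the pyridine ring or the amides react instead? No other reactive group of the molecule was tested. The account of the shape begins with the moving hydrogen. C5-H1 is 1.64 Å at the transition state and 1.16 Å in the product form. Co1-H1 is 1.49 Å in the reactant form, 1.49 Å in the transition structure and 1.75 Å in the product form. The metal and the alkene carbons carry the rest of the motion. Co1-C5 is 2.19 Å in the reactant form, 2.12 Å at the saddle and 2.20 Å in the product form. C3-C5 moves from 1.36 Å in the reactant form to 1.40 Å in the transition state and to 1.50 Å in the product form. Co1-C3 passes from 2.08 Å in the transition structure to 1.95 Å in the product form. The phosphine stays on the metal throughout. Co1-P2 is 2.16 Å in the reactant form, 2.20 Å in the transition state and 2.22 Å in the product form. Two angles describe the transition state. The angle C3-Co1-H1 measures 89° in the transition state. At the transition state the angle Co1-H1-C5 comes to 85°. The zero is the starting minimum, with gas-phase electronic energy. The insertion passes over a 3.8 kcal/mol barrier. A single initial conformer stands behind the barrier. The product form has a return barrier of 9.8 kcal/mol. The step ends 6.0 kcal/mol below its start. The electronic energies hold no zero-point energy, and a hydrogen moves in this step. Which carbon ends on cobalt was set by the drawing and not found by the calculation.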